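In `C=[CH:6][N:9](ON)[CH2:3][NH:1]C>>C=[CH:6][NH:1]C.NO[N:9]=[CH2:3]` one bond has to be made, N1-C6, and two have to be broken, C6-N9 and N1-C3. A carbon-nitrogen bond forms, two carbon-nitrogen bonds break and a carbon-nitrogen single bond becomes a double bond: this step and the other members of its class, steps that start from one molecule, taken from a public data set and computed anew, share this pattern of bonds. The class takes in which changing bonds share an atom and leaves out all else in a structure; in size the members go up to 10 non-hydrogen atoms. The reactant `C=[CH:6][N:9]([CH2:3][NH:1]C)ON` is an open chain with no formal charge. Its centre is N9, which carries three groups: a vinyl group attached through C6, the methylene carbon C3, and an oxygen that bears a terminal amino group. C3 links N9 to N1, a secondary amine nitrogen with one hydrogen and one methyl group. C6 holds one hydrogen and a double bond to a terminal methylene carbon. In the chain, C3 and N9 stand between N1 and C6. The reacting atoms are N1, C3, N9 and C6, and they form a ring of four atoms at the saddle point. The one molecule comes apart into two. In `C=[CH:6][NH:1]C` the new bond is N1-C6: N1 bears the vinyl group, the methyl group and its hydrogen. In `[CH2:3]=[N:9]ON` C3-N9 rises to a double bond: C3 is now a terminal methylene group, and N9 bears C3 and the oxygen. Gas phase, electronic energies, barriers from the minimum at the reactant end of the path; the geometries come from B3LYP-D3(BJ)/def2-SVP. Between M06-2X/def2-TZVP and ωB97M-V/def2-TZVP this step's barrier moves by -1.2 kcal/mol: from 66.2 kcal/mol to 65.0 kcal/mol. For that change the class's median is -1.2 kcal/mol over 162 steps computed alike; eight of ten lie between -1.9 kcal/mol and -0.5 kcal/mol; this step lies inside that span. For a next step of this class computed alike, add the class's median to its barrier at M06-2X/def2-TZVP and allow 0.7 kcal/mol either way for the barrier at ωB97M-V/def2-TZVP: eight of ten or more of the counted steps lay inside. If nothing is added, this step's barrier at M06-2X/def2-TZVP is 1.2 kcal/mol off the one at ωB97M-V/def2-TZVP; the class's median added gives a sum of 65.0 kcal/mol, 0.0 kcal/mol away: within the allowance. This step belongs to the 162 steps counted.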